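`CS/[CH:7]=[CH:9]/[CH:2]=[CH2:8].C1CC([CH:6]=[O:1])C1`

If I change only one group on the aldehyde in this ring closure, what happens to the barrier, and what changes along with it?

Let us take that step by step. The one position that varies is the group on C6, the carbon of the aldehyde, and six groups are tried there: cyclobutyl, 1,3-dioxolan-2-yl, acetoxymethyl, propyl, oxazol-2-yl and difluoromethyl. Everything else stays as it is, and the reacting atoms carry the same labels in all six members. Here is the cyclobutyl member as drawn: `CS/[CH:7]=[CH:9]/[CH:2]=[CH2:8].C1CC([CH:6]=[O:1])C1>>CS[C@H:7]1[CH:9]=[CH:2][CH2:8][C@@H:6](C2CCC2)[O:1]1`. The diene, `[CH2:8]=[CH:2]/[CH:9]=[CH:7]/SC`, is the partner common to all members, with sulfur on C7 and a methylene end at C8.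

Read the drawing from the reactants to the product. Two bonds form: C8-C6 joins the methylene end of the diene to the aldehyde carbon, and C7-O1 joins the sulfur-bearing carbon to the aldehyde oxygen. The reacting atoms make a ring of six atoms at the transition state: C7, C9, C2, C8, C6 and O1. Around that ring the other bonds shift. C6-O1 drops to a single bond, C8-C2 drops to a single bond, C9-C7 drops to a single bond, and C2-C9 rises to a double bond.

Now look at what differs. The varied group is attached directly to C6, one of the atoms that takes up a new bond, and in every member the atom that touches C6 is a carbon. What that carbon carries sorts the members. In cyclobutyl and propyl the groups hold carbon and hydrogen alone. In 1,3-dioxolan-2-yl that carbon holds two ring oxygens, in oxazol-2-yl it holds a ring oxygen and a ring nitrogen, and in difluoromethyl it holds two fluorines. In acetoxymethyl a methylene sits between C6 and the oxygen of the ester group. Three of the groups, cyclobutyl, 1,3-dioxolan-2-yl and oxazol-2-yl, are rings themselves.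

Two questions are open: how high is the barrier for each member, and which other quantity changes with it?

For the energies, unless something else is named, barriers are counted from the separated molecules and given in electronic energy, in the gas phase, at ωB97M-V/def2-TZVP//B3LYP-D3(BJ)/def2-SVP. The lowest barriers in electronic energy above the separated molecules at ωB97M-V/def2-TZVP//B3LYP-D3(BJ)/def2-SVP in the gas phase in the series are about the same: 13.2 kcal/mol for the difluoromethyl member and 13.6 kcal/mol for the 1,3-dioxolan-2-yl member. The highest barrier in electronic energy above the separated molecules at ωB97M-V/def2-TZVP//B3LYP-D3(BJ)/def2-SVP in the gas phase in the series is 21.8 kcal/mol, for the propyl member. Three members remain. For these the calculation gives a 20.1 kcal/mol barrier in electronic energy above the separated molecules at ωB97M-V/def2-TZVP//B3LYP-D3(BJ)/def2-SVP in the gas phase for the cyclobutyl member. Next comes a 19.1 kcal/mol barrier in electronic energy above the separated molecules at ωB97M-V/def2-TZVP//B3LYP-D3(BJ)/def2-SVP in the gas phase for the acetoxymethyl member. Then there is a 17.5 kcal/mol barrier in electronic energy above the separated molecules at ωB97M-V/def2-TZVP//B3LYP-D3(BJ)/def2-SVP in the gas phase for the oxazol-2-yl member. The spread over all six is a range of 8.6 kcal/mol between the lowest and the highest value of the barrier in electronic energy above the separated molecules at ωB97M-V/def2-TZVP//B3LYP-D3(BJ)/def2-SVP in the gas phase in the series.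

Now one quantity at a time, and the reaction energy comes first. In rising order of the reaction energy in electronic energy between the separate, relaxed molecules of the two sides at ωB97M-V/def2-TZVP//B3LYP-D3(BJ)/def2-SVP in the gas phase: the difluoromethyl member, -34.3 kcal/mol; the 1,3-dioxolan-2-yl member, -32.1 kcal/mol; the oxazol-2-yl member, -28.5 kcal/mol, and the cyclobutyl member, -28.0 kcal/mol, and the acetoxymethyl member, -27.7 kcal/mol, about the same; the propyl member, -26.4 kcal/mol. Does the reaction energy go along with the barrier here? Among the six members, in every pair that differs in both, the lower barrier in electronic energy above the separated molecules at ωB97M-V/def2-TZVP//B3LYP-D3(BJ)/def2-SVP in the gas phase goes with the lower reaction energy between the separate, relaxed molecules of the two sides; in two further pairs the barrier differs though the reaction energy does not. Now the lengths at the transition state.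

Take the new carbon-carbon bond: in rising order of the length of C8-C6 at the transition state: the 1,3-dioxolan-2-yl member, 1.91 Å, and the acetoxymethyl member, 1.92 Å, and the cyclobutyl member, 1.92 Å, and the propyl member, 1.92 Å, and the difluoromethyl member, 1.93 Å, about the same; the oxazol-2-yl member, 1.97 Å. The new bond to oxygen shows a C7-O1 distance of 2.20 Å at the transition state of the cyclobutyl member, a C7-O1 distance of 2.22 Å at the transition state of the propyl member and a C7-O1 distance of 2.28 Å at the transition state of the acetoxymethyl member. The other three members have a C7-O1 distance of 2.30 Å at the transition state of the difluoromethyl member, a C7-O1 distance of 2.32 Å at the transition state of the 1,3-dioxolan-2-yl member and a C7-O1 distance of 2.12 Å at the transition state of the oxazol-2-yl member. Does the C7-O1 distance at the transition state go along with the barrier? Among the six members, in eight of the eleven pairs that differ in both, the lower barrier in electronic energy above the separated molecules at ωB97M-V/def2-TZVP//B3LYP-D3(BJ)/def2-SVP in the gas phase goes with the longer C7-O1 distance at the transition state, in the other three with the shorter: the two do not go one way together; in two further pairs the barrier differs though that distance does not. Next come the bond orders, and the bond orders are of Wiberg's kind, in the IAO basis, at B3LYP-D3(BJ)/def2-SVP.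

Which of the two new bonds has come further, and how evenly do they change? Take the oxazol-2-yl member. At the transition state of the oxazol-2-yl member, C8-C6 is further along than C7-O1. Alongside stands a synchronicity of 0.74 at the transition state of the oxazol-2-yl member. On average the two forming bonds stand at 41% of their change in bond order at the transition state of the oxazol-2-yl member, and the transition state of the oxazol-2-yl member is central. Turn now to the 1,3-dioxolan-2-yl member. At the transition state of the 1,3-dioxolan-2-yl member, C7-O1 is less advanced than C8-C6. Beside that stands a synchronicity of 0.53 at the transition state of the 1,3-dioxolan-2-yl member. On average the two forming bonds stand at 36% of their change in bond order at the transition state of the 1,3-dioxolan-2-yl member, and the transition state of the 1,3-dioxolan-2-yl member is early.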